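Consider the rearrangement `C=[C:5]([O:4]C)/[CH:7]=[CH:8]\C>>C=[C:5]=[CH:7][C@@H:8](C)[O:4]C`, in which a methoxy group changes its place on a carbon chain within one molecule. How high is the barrier, and is the transition state early, central or late? Unless something else is named, an energy here is an electronic energy at B3LYP-D3/TZVP in the gas phase, and a barrier is counted from the reactant as the data set optimised it on its own. The RGD1 data set gives the energies, at B3LYP-D3/TZVP; ours, on the set's geometries, are the bond orders and charges, at B3LYP-D3(BJ)/def2-SVP; the set assigned the saddle point to this reaction with a trained classifier, and it reports no path followed from it at a DFT level.

The solution begins with the drawn structures. In the reactant, O4 of the methoxy group is bonded to C5, and C5 also carries a terminal methylene group through a double bond. C5 is joined to C7 by a single bond, and C7 to C8 by a double bond; C8 bears a methyl group. In the product, O4 is bonded to C8, which has become a stereocentre with four different substituents, while C5 is the middle carbon of an allene. Two bonds are therefore exchanged: C8-O4 forms and C5-O4 breaks. Within the carbon chain, C5-C7 rises to a double bond, and C7-C8 drops to a single bond. The atoms O4, C5, C7 and C8 are the reacting ones, so at the saddle point they make up a ring of four atoms.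

What does that ring look like in the calculation? How does oxygen sit between its two carbon partners? The optimised saddle point has C8-O4 at 2.03 Å and C5-O4 at 1.98 Å at the transition state. Distances alone do not say how much bonding remains, and a second measure is needed: by bond order is meant the Wiberg bond order in the IAO basis, by charge the IAO charge, at B3LYP-D3(BJ)/def2-SVP on the data set's geometries. For the two bonds to oxygen the calculation gives a C8-O4 bond order of 0.44 at the transition state and a C5-O4 bond order of 0.43. For the carbon chain it gives a C5-C7 bond order of 1.46 and a C7-C8 bond order of 1.32.

Where does the saddle point stand between reactant and product? On each bond's share of its change: C8-O4 stands at 45% of its change in bond order, and C5-O4 stands at 59% of its change in bond order. As a single figure, on average the two forming and breaking bonds stand at 52% of their change in bond order. By this measure this is a central transition state.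

What does it cost to hold oxygen between two carbons in a four-membered ring? The calculation gives a barrier of 78.1 kcal/mol in electronic energy at B3LYP-D3/TZVP in the gas phase (above the reactant as the data set optimised it on its own). How do the two sides compare in energy? The calculation gives a reaction energy of 15.3 kcal/mol in electronic energy at B3LYP-D3/TZVP in the gas phase (between the molecules of the two sides, each as the data set optimised it on its own). For the back reaction, from the allene, it gives a 62.8 kcal/mol reverse barrier in electronic energy at B3LYP-D3/TZVP in the gas phase (above the product as the data set optimised it on its own).

The answer: a barrier of 78.1 kcal/mol in electronic energy at B3LYP-D3/TZVP in the gas phase (above the reactant as the data set optimised it on its own); a central transition state.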